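`CC[N+:5](=[CH2:3])[O-:7].FC(F)(F)[C:4]1=[CH:1]CCC1`

Two bonds have to be made, C3-C1 and O7-C4, and the drawing is all that can be taken on trust at the outset: `CC[N+:5](=[CH2:3])[O-:7].FC(F)(F)[C:4]1=[CH:1]CCC1>>CC[N:5]1[CH2:3][C@@H:1]2CCC[C@:4]2(C(F)(F)F)[O:7]1`. C3-N5 drops to a single bond. C1-C4 drops to a single bond as well. As drawn, from left to right, this step is a 1,3-dipolar cycloaddition of a nitrone to an alkene. The group on the reacting carbon of the ring sits under the dipole's middle atom, and the ring that holds the reacting double bond points away from that atom.

Check each molecule against the drawing, atom by atom. The nitrone is `CC[N+:5](=[CH2:3])[O-:7]`: N5 carries the ethyl group and the positive formal charge, O7 carries the negative formal charge and is bonded to N5 alone, and C3 is a methylene end joined to N5 by a double bond. The alkene is `FC(F)(F)[C:4]1=[CH:1]CCC1`. Its ring consists of five carbon atoms and holds one double bond. C4 carries the trifluoromethyl group, and C1 carries one hydrogen. The drawing joins the methylene end C3 to C1, the ring carbon with the hydrogen, and O7 to C4, the ring carbon with the trifluoromethyl group.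

The product is `CC[N:5]1[CH2:3][C@@H:1]2CCC[C@:4]2(C(F)(F)F)[O:7]1`. It holds two five-membered rings that share one bond. That shared bond is C1-C4. The new ring runs through N5, C3, C1, C4 and O7, and N5 keeps its ethyl group. Neither N5 nor O7 carries a formal charge in the product as drawn. Both C1 and C4 are drawn with a defined configuration.

Energies and distances are for the calculation to give. What follows is electronic energy at B3LYP-D3(BJ)/def2-SVP in the gas phase, with each barrier counted from the complex of the two partners, wherever nothing else is named. By bond order is meant the Wiberg bond order in the IAO basis.

How far apart do C3 and C1 stand, and O7 and C4? 1% of the way along the stretch of the path in which the bonds change, the electronic energy at B3LYP-D3(BJ)/def2-SVP in the gas phase lies 5.9 kcal/mol above the complex of the two partners; C3-C1 measures 2.79 Å (bond order 0.06), O7-C4 measures 2.57 Å (0.05).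

Where does the transition state lie? 48% of the stretch of the path in which the bonds change lies before the transition state. And by bond order, how far have the two forming bonds come there? The two forming bonds have made 36% of their change in bond order at the transition state, on average: by that measure (under 40% early, over 60% late) it is early; where it lies on the way, in per cent of the stretch, is another measure.

How high does the transition state stand? The calculation finds a barrier of 13.4 kcal/mol in electronic energy above the complex of the two partners at B3LYP-D3(BJ)/def2-SVP in the gas phase. Beside that stands a barrier of 16.6 kcal/mol in electronic energy above the complex of the two partners at ωB97M-V/def2-TZVP//B3LYP-D3(BJ)/def2-SVP in the gas phase. Along the path the bonds change in one stage.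

Towards the close of the stretch, what do C3-C1 and O7-C4 measure? 98% of the way along the stretch of the path in which the bonds change, the electronic energy at B3LYP-D3(BJ)/def2-SVP in the gas phase lies 15.6 kcal/mol below the complex of the two partners; C3-C1 measures 1.59 Å (bond order 0.94), O7-C4 measures 1.59 Å (0.84). The point at 98% of that stretch is not the path's end: its energy stands 8.8 kcal/mol above the minimum at the product end of the path. The step has a reaction energy that comes to -24.4 kcal/mol in electronic energy between the minima at the two ends of the path at B3LYP-D3(BJ)/def2-SVP in the gas phase.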